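The question is how high the barrier of this step stands, given that one saddle point can be quoted as several different numbers.

The reaction as drawn is `C[N:3]=[N+:4]=[N-:8].CCS(=O)(=O)[C:7]#[N:5]>>CCS(=O)(=O)[c:7]1[n:3](C)[n:4][n:8][n:5]1`. A methyl group sits on N3, the outer atom of the azide chain N3, N4, N8. An ethylsulfonyl group sits on C7, the carbon of the cyano group, whose nitrogen is N5. Two bonds form: N3-C7 and N8-N5. The product holds a five-membered ring of four nitrogen atoms and one carbon atom, with the methyl group and the ethylsulfonyl group on neighbouring ring atoms. The step drawn here, read from left to right, is a 1,3-dipolar cycloaddition of an organic azide to a nitrile.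

How high is the saddle point between these two ends, and how does the number move with the kind of energy, the level and the medium? Energies are given in electronic energy at ωB97M-V/def2-TZVP//B3LYP-D3(BJ)/def2-SVP in the gas phase, unless something else is named, and a barrier is counted from the separated molecules. For this step the calculation gives a barrier of 14.3 kcal/mol in electronic energy above the separated molecules at ωB97M-V/def2-TZVP//B3LYP-D3(BJ)/def2-SVP in the gas phase.

What happens as the kind of energy changes? The zero-point correction brings a barrier of 15.5 kcal/mol in electronic energy with zero-point energy above the separated molecules at ωB97M-V/def2-TZVP//B3LYP-D3(BJ)/def2-SVP in the gas phase. The enthalpy of activation is the heat content of the saddle point minus that of the separated molecules at constant pressure. For this quantity the calculation finds a barrier of 14.9 kcal/mol in enthalpy above the separated molecules at ωB97M-V/def2-TZVP//B3LYP-D3(BJ)/def2-SVP in the gas phase. The next step in the series leads to a barrier of 28.0 kcal/mol in free energy (harmonic, 1 atm) above the separated molecules at ωB97M-V/def2-TZVP//B3LYP-D3(BJ)/def2-SVP in the gas phase. The treatment of the low modes then brings a barrier of 28.5 kcal/mol in free energy (low modes after Grimme, 1 atm) above the separated molecules at ωB97M-V/def2-TZVP//B3LYP-D3(BJ)/def2-SVP in the gas phase. The standard state comes next: one treatment of the modes yields a barrier of 26.1 kcal/mol in free energy (harmonic, 1 M) above the separated molecules at ωB97M-V/def2-TZVP//B3LYP-D3(BJ)/def2-SVP in the gas phase, the other a barrier of 26.7 kcal/mol in free energy (low modes after Grimme, 1 M) above the separated molecules at ωB97M-V/def2-TZVP//B3LYP-D3(BJ)/def2-SVP in the gas phase.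

What does the level do to the same structures? With the saddle point and the minima on both sides kept as optimised at B3LYP-D3(BJ)/def2-SVP, the barrier in electronic energy above the separated molecules in the gas phase comes to 6.2 kcal/mol at B3LYP-D3(BJ)/def2-SVP, 7.7 kcal/mol at B3LYP-D3(BJ)/6-31G(d), 11.6 kcal/mol at M06-2X/6-311+G(d,p), 11.7 kcal/mol at PBE0-D3(BJ)/def2-TZVP and 14.3 kcal/mol at ωB97M-V/def2-TZVP. Taking the geometry's own level as the reference, in electronic energy in the gas phase, the change from B3LYP-D3(BJ)/def2-SVP to B3LYP-D3(BJ)/6-31G(d)//B3LYP-D3(BJ)/def2-SVP raises the barrier, counted from the separated molecules, by 1.5 kcal/mol. Likewise, in electronic energy in the gas phase, the change from B3LYP-D3(BJ)/def2-SVP to M06-2X/6-311+G(d,p)//B3LYP-D3(BJ)/def2-SVP raises the barrier, counted from the separated molecules, by 5.4 kcal/mol. Finally, in electronic energy in the gas phase, the change from B3LYP-D3(BJ)/def2-SVP to PBE0-D3(BJ)/def2-TZVP//B3LYP-D3(BJ)/def2-SVP raises the barrier, counted from the separated molecules, by 5.5 kcal/mol.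

Last comes the medium. Going from the gas phase to a conductor-like polarizable continuum model of acetonitrile at B3LYP-D3(BJ)/def2-SVP, in electronic energy, raises the barrier, counted from the separated molecules, by 1.7 kcal/mol, and going from the gas phase to the SMD (solvation model based on density) continuum model of acetonitrile at B3LYP-D3(BJ)/def2-SVP, in electronic energy, moves the barrier, counted from the separated molecules, by 0.1 kcal/mol, which counts as about the same. Going from the gas phase to a conductor-like polarizable continuum model of toluene at B3LYP-D3(BJ)/def2-SVP, in electronic energy, moves the barrier, counted from the separated molecules, by 1.0 kcal/mol, which counts as about the same, while going from the gas phase to the SMD (solvation model based on density) continuum model of toluene at B3LYP-D3(BJ)/def2-SVP, in electronic energy, lowers the barrier, counted from the separated molecules, by 1.1 kcal/mol.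

Where does the step lead? The path has a reaction energy in electronic energy between the minima at the two ends of the path at ωB97M-V/def2-TZVP//B3LYP-D3(BJ)/def2-SVP in the gas phase that comes to -37.9 kcal/mol. The calculation also finds a reaction energy in electronic energy between the minima at the two ends of the path at B3LYP-D3(BJ)/def2-SVP in the gas phase that comes to -35.1 kcal/mol.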